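`[CH2:1]1[N:5]([NH:3]C(C2CCCCC2)=O)[CH2:8][CH2:4][N:2]([CH2:9]1)[c:7]1[n:6]c(no1)-c1cnc2ccccc2n1`

An oxadiazole ring sits on N2 through C7, and a quinoxaline ring system hangs from the far side of that oxadiazole. On N5 sits the amide nitrogen N3, whose carbonyl carries a cyclohexyl ring. `[CH2:1]1[N:5]([NH:3]C(C2CCCCC2)=O)[CH2:8][CH2:4][N:2]([CH2:9]1)[c:7]1[n:6]c(no1)-c1cnc2ccccc2n1` Both energies and geometries were taken from OrbMol v2 (a neural network potential). The moving part is the ring C1-C9-N2-C4-C8-N5, with N2 and N5 facing each other across it. The step is a piperazine ring moving out of its chair. The chair is the one in which N3 on N5 is axial; the path starts from this chair, which need not be the lower one. A chair lies at the start and a twist-boat at the end. The other chair lies beyond this step and was not computed.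

The forecaster took a saturated ring of this kind as the reference and judged that both the crest and the twist-boat would lie below that reference here. It reasoned that the oxadiazole would draw the lone pair of N2 into its ring, leaving N2 almost flat, easing the torsional strain around C9-N2 and N2-C4, and making the half-chair-like crest easier to reach. It took the oxadiazole to stay coplanar with the surroundings of N2 throughout, treated this conjugation as the main constraint on the motion, and set the quinoxaline aside as a spectator. At N5 it saw a pyramidal nitrogen whose axial N3 began in the less favoured arrangement, with gauche contacts to axial hydrogens and some repulsion between the lone pairs of the adjacent nitrogens. It judged that the twist-boat would relieve part of these contacts by moving N3 toward an equatorial-like position, which left the start somewhat raised relative to the end. The cyclohexyl amide, pointing away from the ring, was expected to rotate passively. Together these effects led it to a barrier well under the reference value and a twist-boat moderately above the starting chair.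

The calculation then gave its own account. The scale is gas-phase electronic energy, from the starting minimum, unless noted. The path crosses a 5.1 kcal/mol barrier in electronic energy. The path started from a single starting conformer. Thermal corrections give a free energy barrier of 5.4 kcal/mol at 298 K (low modes treated after Grimme). The guess for the barrier in electronic energy, 8.5 kcal/mol, ended up 3.4 kcal/mol too high. Counted from the start, the final form is 3.1 kcal/mol higher in electronic energy. On end minus start in electronic energy the forecaster said 3.5 kcal/mol, which is 0.4 kcal/mol too high. The free energy of the step at 298 K comes to 3.4 kcal/mol. The twist-boat sits behind a return barrier of 2.0 kcal/mol in electronic energy. The total of the bond angles around N2 goes from about 355° in the chair to 360° at the saddle and to about 355° in the twist-boat. At the saddle point the total of the bond angles around N5 comes to 334°; it is about 335° in the chair and about 335° in the twist-boat. The departure from flat about N2-C7 is about 5° in the transition structure. The potential imitates ωB97M-V/def2-TZVPD.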